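What does this step do to its two molecules, and what margin do I keep on a further step of its class?

Start with the groups at the reacting atoms, as the drawing gives them: `C[C:8](=[CH2:2])[CH:7]=[O:4].C1C[CH:9]=[CH:1]O1>>C[C:8]1=[CH:7][O:4][C@@H:9]2CCO[C@@H:1]2[CH2:2]1`. As drawn, from left to right, this step is a hetero-Diels-Alder reaction of a heterodiene with an alkene.

The heterodiene `[CH2:2]=[C:8](C)[CH:7]=[O:4]` is a chain of four atoms, C2, C8, C7 and O4. C2 is a methylene end, C8 carries a methyl group, and C7 is the aldehyde carbon, with one hydrogen and the oxygen O4. The alkene `[CH:9]1=[CH:1]OCC1` is a five-membered cyclic enol ether. Its alkene carbons each carry one hydrogen: C1 is bonded to the ring oxygen and C9 to a ring methylene group.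

The product `C[C:8]1=[CH:7][O:4][C@@H:9]2CCO[C@@H:1]2[CH2:2]1` is bicyclic: a new six-membered ring of C2, C8, C7, O4, C9 and C1 shares the C1-C9 bond with the five-membered ring. Two bonds are new. C2-C1 forms between the methylene end and the alkene carbon beside the ring oxygen, and O4-C9 forms between the aldehyde oxygen and the other alkene carbon. C2-C8 drops to a single bond, C7-O4 drops to a single bond, and C1-C9 drops to a single bond, while C8-C7 rises to a double bond.

The two levels differ in how the energy is computed, not in the structures: the geometries are those of B3LYP-D3(BJ)/def2-SVP; reaction energies are differences between the separate, relaxed molecules of the two sides; all energies are electronic energies in the gas phase. This step's reaction energy reads -20.2 kcal/mol at B3LYP/def2-SVP and -27.1 kcal/mol at B3LYP-D3(BJ)/def2-SVP; that is a shift of -6.9 kcal/mol. Over 174 counted steps of this class, the shift has its median at -6.8 kcal/mol; -8.8 kcal/mol to -5.6 kcal/mol holds eight of ten; among those counted, this step lies inside that span. For a further step of this class, take 6.8 kcal/mol off its reaction energy at B3LYP/def2-SVP to estimate the one at B3LYP-D3(BJ)/def2-SVP; 2.0 kcal/mol is the margin (how far that span reaches from its median); what the margin covers is the shift's spread among the counted steps, not the error of either level. This step by the rule: -20.2 kcal/mol less 6.8 kcal/mol comes to -27.0 kcal/mol; at B3LYP-D3(BJ)/def2-SVP the calculation gives -27.1 kcal/mol; the two values lie 0.1 kcal/mol apart, inside the margin.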